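Study notes: one change, two members. As drawn, the methoxymethyl member is `COCC(COC)[S@@H+:8][SiH2-:1]>>COCC(COC)[S:8][SiH3:1]` and the 3-chlorophenyl member is `Clc1cccc(C(c2cccc(Cl)c2)[S@H+:8][SiH2-:1])c1>>Clc1cccc(C(c2cccc(Cl)c2)[S:8][SiH3:1])c1`. In both drawings S8 carries H8, a formal plus charge and one carbon, and it is bonded to Si1, which carries a formal minus charge and two further hydrogens. That carbon on S8 holds the varied group twice: two methoxymethyl groups in one member, two 3-chlorophenyl groups in the other. So the change sits next to S8, on neither of the atoms that gain or lose a bond. Reading across the arrow, H8 passes from S8 to Si1: Si1-H8 forms and S8-H8 breaks, and the formal charges are gone in the product.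

Open questions for later me: how high is the barrier in each member, and what do the two reacting bonds look like at each transition state?

Energies come in here, and unless something else is named, barriers are counted from the reactant at its lowest located minimum and given in electronic energy, in the gas phase, at ωB97M-V/def2-TZVP//B3LYP-D3(BJ)/def2-SVP. Going from the 3-chlorophenyl member to the methoxymethyl member raises the barrier in electronic energy above the reactant at its lowest located minimum at ωB97M-V/def2-TZVP//B3LYP-D3(BJ)/def2-SVP in the gas phase by 3.8 kcal/mol, from 19.0 kcal/mol to 22.8 kcal/mol.

Now each transition state. The bond orders are of Wiberg's kind, in the IAO basis and the charges are IAO charges, at B3LYP-D3(BJ)/def2-SVP. The varied carbon is attached to S8. How far has S8-H8 come in each member, and how does Si1-H8 stand beside it? At the transition state of the 3-chlorophenyl member, Si1-H8 and S8-H8 are about equally far along, and the two forming and breaking bonds have made 54% of their change in bond order on average at the transition state of the 3-chlorophenyl member. Si1-H8 and S8-H8 are about equally far along at the transition state of the methoxymethyl member, and the two forming and breaking bonds have made 59% of their change in bond order on average at the transition state of the methoxymethyl member. Placing both saddle points on their paths, the transition state is central in both members. The two members are about the same in the charge on H8 and the synchronicity, all at the transition state.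

What about the two heavy atoms that H8 travels between? Beginning with the atom bonded to the varied carbon, the charge on S8 at the transition state of the methoxymethyl member, -0.06 e, is more negative than that at the transition state of the 3-chlorophenyl member, -0.02 e. At the other end of the shift, the charge on Si1 at the transition state of the methoxymethyl member, 0.20 e, is more positive than that at the transition state of the 3-chlorophenyl member, 0.16 e.

Where does the step end? The reaction energy in electronic energy between the reactant and the product, each at its lowest located minimum at ωB97M-V/def2-TZVP//B3LYP-D3(BJ)/def2-SVP in the gas phase for the 3-chlorophenyl member, -45.9 kcal/mol, and that for the methoxymethyl member, -44.9 kcal/mol, are about the same.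

Back to the barriers for one last look: the barrier in electronic energy above the reactant at its lowest located minimum at B3LYP-D3(BJ)/def2-SVP in the gas phase for the methoxymethyl member, 17.8 kcal/mol, is higher than that for the 3-chlorophenyl member, 15.4 kcal/mol.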